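`COC(OC)[CH2:6][C:4](C)(C)[S@:5](C)=[O:3]>>COC(OC)[CH:6]=[C:4](C)C.C[S:5][OH:3]`

`C[S@:5](=[O:3])[C:4](C)(C)[CH2:6]c1c(F)c(F)c(F)c(F)c1F>>C[S:5][OH:3].C[C:4](C)=[CH:6]c1c(F)c(F)c(F)c(F)c1F`

Taken from left to right as drawn, the one reaction is a sulfoxide syn elimination and so is the other.

Same in the dimethoxymethyl member and the pentafluorophenyl member: the reacting atoms. Each left-hand side is a single molecule, with a chain running from C6 through C4 to S5. O3 is double-bonded to S5, H6 sits on C6, C4 carries two methyl groups and S5 carries one. Each right-hand side is two molecules. One is an alkene, with C6 joined to C4 and the two methyl groups on C4. The other is a small molecule in which S5 is bonded to its methyl group and to O3, and O3 carries the former H6.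

Bond changes, told once for both reactions. The H6-O3 bond forms. The H6-C6 bond breaks. The C4-S5 bond breaks. The C6-C4 bond rises to a double bond. The sulfur-oxygen bond is drawn double on the left-hand side and single on the right-hand side.

One group is changed: the group on C6. In the dimethoxymethyl member it is a carbon bearing two methoxy groups and one hydrogen. In the pentafluorophenyl member it is a six-membered carbon ring with fluorine on five ring atoms, the sixth ring atom being the one attached to C6. On the left-hand side the group sits directly on C6, the atom whose bond to H6 breaks, and next to C4. On the right-hand side it sits on C6 as well, now a carbon of the alkene double bond.

One definition serves both members: right-hand side less left-hand side, taken between the separate, relaxed molecules of the two sides; the level B3LYP-D3(BJ)/def2-SVP and electronic energy are common to the four reaction energies; structures are not part of the comparison: reactants and products are the gas-phase ones in both media; which member has the lower, that is the more negative, reaction energy is said only for differences above 1.0 kcal/mol.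

In the gas phase the reaction energy of the dimethoxymethyl member is 12.8 kcal/mol and that of the pentafluorophenyl member 10.7 kcal/mol, so that the pentafluorophenyl member lies 2.1 kcal/mol lower.

The dimethoxymethyl member has a reaction energy of 12.7 kcal/mol in a conductor-like polarizable continuum model of toluene, the pentafluorophenyl member one of 11.3 kcal/mol, so that the pentafluorophenyl member lies 1.4 kcal/mol lower.

Subtracting the dimethoxymethyl member's reaction energy from the pentafluorophenyl member's gives the energy of a formal exchange: the pentafluorophenyl member's reaction forwards, the dimethoxymethyl member's backwards.

Between the gas phase and the conductor-like model of toluene the shifts in reaction energy are -0.1 kcal/mol for the dimethoxymethyl member, +0.6 kcal/mol for the pentafluorophenyl member; that takes the difference from -2.1 kcal/mol to -1.4 kcal/mol: a change of 0.7 kcal/mol.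

From 69 reactions of this class 74 pairs were formed and counted: the median sizes are 0.3 kcal/mol for the shift of a reaction energy and 0.5 kcal/mol for the change of a difference; in eight pairs out of ten the change stays at 0.9 kcal/mol or less; 47 pairs can be ranked in the gas phase, and in the conductor-like model of toluene the ranking is unchanged in 44, reversed in none and lost, as too close, in 3; that count includes this pair.

If a further pair from the class is to be judged, take the difference in the conductor-like model of toluene to be its value in the gas phase: within 0.9 kcal/mol of that value eight times out of ten; the lower member stays the lower in 44 of 47 pairs that can be ranked; in this class one reaction energy alone shifts no more than a difference changes: 0.3 kcal/mol against 0.5 kcal/mol in the median; whether the continuum model is right in itself, these counts do not say.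

Carried over unchanged, this pair's difference would be off by 0.7 kcal/mol, within the 0.9 kcal/mol allowed; in the gas phase as in the conductor-like model of toluene, the lower reaction energy belongs to the pentafluorophenyl member.

How often such an estimate holds was counted on some computed cases of the class; for further cases it may hold less often.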